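The forecaster thought first of a strongly nucleophilic carbon end and of the weakly activated double bond it should meet. The step as drawn is `C[C:2]#[N+:8][CH2-:5].C/[CH:7]=[CH:4]/CC#N>>C[C:2]1=[N:8][CH2:5][C@@H:4](CC#N)[C@@H:7]1C`. As drawn, from left to right, this step is a 1,3-dipolar cycloaddition of a nitrile ylide to an alkene. Partner A is `[CH2-:5][N+:8]#[C:2]C`, which bears C2, C5 and N8, and partner B is `C/[CH:7]=[CH:4]/CC#N`, which bears C4 and C7. In partner A, C2 carries a methyl group and is joined to the positively charged N8, which is joined to the negatively charged terminal carbon C5. In partner B, the double bond joins C7, which carries a methyl group, to C4, which carries a cyanomethyl group. The new bonds are C2-C7 and C5-C4. The drawn product contains a five-membered ring with a carbon-nitrogen double bond.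

The forecaster pictured partner A as a strongly nucleophilic dipole, with its highest occupied orbital concentrated on C5, a placement that is probably mistaken, since in simple nitrile ylides that orbital is usually larger on the nitrile carbon, here C2. It judged the methyl group on C7 a donor and the cyanomethyl group on C4 a mild inductive acceptor. The forecaster reasoned from this picture that C5 should reach for C4, since it took that carbon to be slightly the more electron-poor, probably wrongly, as these groups tend to leave C7 the more electron-poor end. It reasoned, mistakenly, that attack at C4 should place developing positive character on C7, where the methyl group could stabilise it; attack by a nucleophile would instead place negative character on C7. At the transition state, C5-C4 was expected to be fairly advanced, while C2-C7 should still be long. The forecaster reasoned that the missing strong activating group should add to the barrier, while the nucleophilic dipole should keep it in check. It reasoned that the ordered cyclic transition state should add a further free-energy cost. The forecaster expected a strongly exergonic step, with two sigma bonds gained at the expense of one pi bond and the dipole. The transition state should therefore sit early, with both forming bonds long and the ring far from closed.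

In the calculation, along the path the bonds change in one stage. The optimised transition state has a C2-C7 distance of 2.34 Å at the transition state, and the forecast of 2.60 Å for C2-C7 is 0.26 Å longer than the calculated value. The other forming bond stands at a C5-C4 distance of 2.58 Å, and the forecast of 2.22 Å for C5-C4 is 0.36 Å shorter than the calculated value. The finished ring has a C2-C7 distance of 1.53 Å at the product end of the path and a C5-C4 distance of 1.55 Å.

Bond orders give a second measure of the same structure. By bond order is meant the Wiberg bond order in the IAO basis, by charge the IAO charge, at B3LYP-D3(BJ)/def2-SVP. The forming bonds carry a bond order of 0.25 for C2-C7 at the transition state and a bond order of 0.23 for C5-C4. Within the partners, the saddle point has a bond order of 1.65 for C7-C4 and a bond order of 1.43 for C5-N8. In terms of progress, C2-C7 has made 26% of its change in bond order, and C5-C4 has made 23% of its change in bond order. On average the two forming bonds stand at 24% of their change in bond order. At the transition state, C2-C7 and C5-C4 are about equally far along, with a synchronicity of 0.95 at the transition state. The blind forecast that the transition state would be early holds: the saddle point is early.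

Electrons move between the two molecules on the way to this point: partner A has given up 0.14 e of charge at the transition state, and partner B has taken up 0.14 e of charge at the transition state. The frontier orbitals of the separated partners compare as follows: the gap from the HOMO of partner A to the LUMO of partner B at B3LYP-D3(BJ)/def2-SVP, 5.4 eV, is smaller than the gap from the HOMO of partner B to the LUMO of partner A at B3LYP-D3(BJ)/def2-SVP, 7.1 eV.

The energies remain. What follows is free energy (low modes after Grimme, 1 M) at ωB97M-V/def2-TZVP on geometries from B3LYP-D3(BJ)/def2-SVP in the gas phase, with each barrier counted from the complex of the two partners, wherever nothing else is named. The cost of reshaping the partners and the gain from their contact come first: the 11.2 kcal/mol of electronic energy to distort partner A, the 6.6 kcal/mol of electronic energy to distort partner B and the electronic interaction energy of -15.1 kcal/mol between them add up to the barrier of 2.7 kcal/mol in electronic energy above the separated molecules at B3LYP-D3(BJ)/def2-SVP in the gas phase. The figure for the step itself is a barrier of 12.4 kcal/mol above the complex of the two partners, in free energy (low modes after Grimme, 1 M) at ωB97M-V/def2-TZVP//B3LYP-D3(BJ)/def2-SVP in the gas phase. The blind forecast of 16.0 kcal/mol for the barrier in free energy (low modes after Grimme, 1 M) above the complex of the two partners at ωB97M-V/def2-TZVP//B3LYP-D3(BJ)/def2-SVP in the gas phase lies 3.6 kcal/mol over the calculated value.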